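`CC[C:7]1=[CH:6][CH2:8][C:5](=O)[O:3][C@@H:4]1C`

An ethyl group sits on C7 and a methyl group on C4, and these two ring carbons are joined to each other. C4 also carries one hydrogen and is the stereocentre of the molecule. C6 carries one hydrogen and C8 carries two, with no other group on either atom. C5 is a carbonyl carbon: besides its ring bonds to C8 and O3, it holds a doubly bonded oxygen atom outside the ring. The whole reactant, `CC[C:7]1=[CH:6][CH2:8][C:5](=O)[O:3][C@@H:4]1C`, is a six-membered ring of five carbon atoms and one oxygen atom, and it contains one carbon-carbon double bond and one ester group. That double bond lies between C7 and C6, and O3 links the carbonyl carbon C5 to C4. The reaction as drawn is `CC[C:7]1=[CH:6][CH2:8][C:5](=O)[O:3][C@@H:4]1C>>CC/[C:7]([CH:6]=[CH2:8])=[CH:4]/C.O=[C:5]=[O:3]`.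

The ring opens at two places in this step: C8-C5 breaks and C4-O3 breaks. Within the carbon fragment, C8-C6 rises to a double bond, C7-C4 rises to a double bond, and C6-C7 drops to a single bond. In the other fragment, O3-C5 rises to a double bond. C5 departs with both of its oxygen atoms as carbon dioxide, `O=C=O`. The atoms C8, C6, C7 and C4 remain as a chain of four carbons, the diene `[CH2:8]=[CH:6]/[C:7](=[CH:4]\C)CC`. C8 is now its methylene end. The ethyl group stays on C7, an inner carbon of the diene, and the methyl group stays on C4, the other end of the diene, which keeps its one hydrogen. C4 is no longer a stereocentre, and the double bond at C4 is stereogenic: as drawn, the ethyl group and the methyl group stand on opposite sides of it.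

This reaction's class has a card, which rests on 55 reactions of our own computing; each is, as drawn, a retro-hetero-Diels-Alder loss of carbon dioxide from a 3,6-dihydro-2-pyranone to a diene, and has a path that joins its two ends; all of them are computed here along the path that forms the new stereogenic double bond in the (Z) form, and start from a 3,6-dihydro-2-pyranone with groups at position 6 and on the double bond. A barrier counts from the minimum at the reactant end of the path; all energies are electronic, at ωB97M-V/def2-TZVP//B3LYP-D3(BJ)/def2-SVP in the gas phase. From 42.1 kcal/mol to 50.2 kcal/mol run the middle eight tenths of the card's barriers; the median of all is 46.4 kcal/mol. How far such an estimate carries, the members show: left out in turn and given the median of the others, they are missed by 2.9 kcal/mol on the mean; for 31% of them the estimate lies within two kcal/mol. Left out in its turn, this reaction is given 46.4 kcal/mol. The calculation gives a barrier of 50.3 kcal/mol. Against the card's middle eight tenths this barrier lies at the span's upper edge. The estimate is 3.9 kcal/mol too low; this miss is larger than the card's mean error, 2.9 kcal/mol. At the saddle point, for C8-C5 eight of ten of the card's reactions have 1.72 Å to 1.79 Å, the card estimates 1.76 Å, and the calculation gives 1.78 Å; for C4-O3 eight of ten of the card's reactions have 2.19 Å to 2.29 Å, the card estimates 2.25 Å, and the calculation gives 2.24 Å. By how far its bonds have changed, this is a central transition state.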